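Which groups sit on the reacting atoms of `C[C:6](=[O:7])[C:4](C)=[CH2:2]>>C[C:6]1=[C:4](C)[CH2:2][O:7]1`? C6 is a carbonyl carbon, double-bonded to O7, and carries a methyl group. Its neighbour C4 carries the second methyl group and is double-bonded to C2. C2 is a methylene end with two hydrogens. In this step, as in every member of its class, a carbon-oxygen bond forms, a carbon-carbon single bond becomes a double bond, a carbon-carbon double bond becomes a single bond and a carbon-oxygen double bond becomes a single bond; the members are steps that start from one molecule, all from a public data set and recomputed here. For the class it counts which bonds change and which of them share an atom, nothing else in the molecule; no member has more than 9 non-hydrogen atoms.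

What is the reactant as a whole? It is a single open-chain ketone of five carbons and one oxygen, whose carbonyl carbon C6 is joined by a single bond to the alkene carbon C4. The chain of O7, C6, C4 and C2 holds two double bonds linked by that single bond, and its two ends are O7 and C2.

Which bonds change along that chain? The two ends join, and the new bond C2-O7 forms. C4-C2 drops to a single bond, C6-C4 rises to a double bond, and C6-O7 drops to a single bond.

What is new in the product? `C[C:4]1=[C:6](C)[O:7][CH2:2]1` holds a new four-membered ring of one oxygen and three carbons. O7 is now an ether oxygen between C2 and C6, C2 a ring methylene, and C6 and C4 the two methyl-bearing carbons of the ring's double bond.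

Counted from the minimum at the reactant end of the path: electronic energies, gas phase, geometries from B3LYP-D3(BJ)/def2-SVP throughout. This step's barrier is 53.4 kcal/mol at B3LYP/def2-SVP and 54.2 kcal/mol at B3LYP-D3(BJ)/def2-SVP: it moves by +0.8 kcal/mol. The class's own record, 123 steps computed alike: a median move of +0.3 kcal/mol, eight of ten from -0.2 kcal/mol to +0.7 kcal/mol: this step lies over the upper end of that span. In the median the class hardly moves, by +0.3 kcal/mol: what matters is the allowance; the barrier at B3LYP-D3(BJ)/def2-SVP of a next step computed alike is estimated by its barrier at B3LYP/def2-SVP with the class's median added, give or take 0.5 kcal/mol: of the steps counted, eight of ten or more bear that out. Left as it stands, this step's 53.4 kcal/mol at B3LYP/def2-SVP lies 0.8 kcal/mol from its barrier at B3LYP-D3(BJ)/def2-SVP; the class's median added gives a sum of 53.7 kcal/mol, 0.5 kcal/mol away: within the allowance; that allowance is the span's longer side from the median: a step can lie beyond the end nearer the median and within the allowance. This step belongs to the 123 steps counted.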